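`Cl[C:4]#[N+:1][O-:9].COC[C:3](C(F)F)=[O:8]`

You have two new bonds to find, C4-O8 and O9-C3, in this reaction: `Cl[C:4]#[N+:1][O-:9].COC[C:3](C(F)F)=[O:8]>>COC[C@@:3]1(C(F)F)[O:9][N:1]=[C:4](Cl)[O:8]1`. As drawn, from left to right, this step is a 1,3-dipolar cycloaddition of a nitrile oxide to a carbonyl group. What are the two molecules on the left? One is a short chain of chlorine, C4, N1 and O9, with a triple bond C4-N1, a positive formal charge on N1 and a negative one on O9. The other is a ketone: C3 carries the carbonyl oxygen O8, a methoxymethyl group and a difluoromethyl group. And on the right? You see one molecule with no formal charges, built on a ring of five atoms: C3, O9, N1, C4 and O8. Which bonds are gone? No pair of bonded atoms comes apart here; the change lies in the multiplicity of two bonds. C4-N1, triple on the left, is double on the right, and O8-C3 drops to a single bond. What sits at C3 on the right? It has O8, O9 and the two carbon groups, four different substituents, and the drawing gives this centre one definite configuration. C4 on the right bears chlorine beside O8 and N1. Each reaction energy is taken between the separate, relaxed molecules of the two sides; only the level of the energy changes: the geometries are those of B3LYP-D3(BJ)/def2-SVP; the energies are electronic, in the gas phase. At B3LYP/def2-SVP this step's reaction energy is -37.6 kcal/mol; at B3LYP-D3(BJ)/def2-SVP it is -43.1 kcal/mol; the shift is -5.5 kcal/mol. In this class, with 73 steps counted, the median shift is -5.1 kcal/mol, with eight of ten between -5.7 kcal/mol and -4.2 kcal/mol; among those counted, this step lies inside that span. As to a further step of the class, take 5.1 kcal/mol off its reaction energy at B3LYP/def2-SVP to estimate the one at B3LYP-D3(BJ)/def2-SVP, with a margin of 0.9 kcal/mol, as far as that span reaches from the median; the margin tells how well the one level can stand in for the other in this class, not how accurate either is. On this step: -37.6 kcal/mol less 5.1 kcal/mol gives -42.7 kcal/mol, against -43.1 kcal/mol at B3LYP-D3(BJ)/def2-SVP; 0.4 kcal/mol apart, inside the margin.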